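`[CH:9]#[N+:2][CH2-:1].FC(F)(F)[C:6]1=[CH:4]CCCC1>>FC(F)(F)[C@:6]12CCCC[C@H:4]1[CH2:1][N:2]=[CH:9]2`

`[CH:9]#[N+:2][CH2-:1].COC(=O)O[C:6]1=[CH:4]CCCC1>>COC(=O)O[C@@:6]12CCCC[C@@H:4]1[CH2:1][N:2]=[CH:9]2`

Each of the two reactions drawn here, read from left to right, is a 1,3-dipolar cycloaddition of a nitrile ylide to an alkene.

The trifluoromethyl member and the methoxycarbonyloxy member share one partner, the nitrile ylide `[CH:9]#[N+:2][CH2-:1]`, a three-atom chain in which C9 carries one hydrogen and a triple bond to N2, N2 carries the formal positive charge, and the methylene end C1 carries the formal negative charge. The other partner is a cyclohexene in both members, with its ring double bond between C6 and C4, and C4 carries one hydrogen. In both reactions two bonds form: C9-C6 joins one end of the ylide to the substituted alkene carbon, and C1-C4 joins the methylene end to the alkene carbon that bears hydrogen. No bond breaks as drawn. C6-C4 drops to a single bond. The one group that differs stands on C6: the trifluoromethyl member, `FC(F)(F)[C:6]1=[CH:4]CCCC1`, has a trifluoromethyl group bound through its carbon, and the methoxycarbonyloxy member, `COC(=O)O[C:6]1=[CH:4]CCCC1`, has a methoxycarbonyloxy group bound through an oxygen atom. This group sits directly on C6, an atom that gains a bond. Each product, `FC(F)(F)[C@@:6]12[CH:9]=[N:2][CH2:1][C@@H:4]1CCCC2` for the trifluoromethyl member and `COC(=O)O[C@:6]12[CH:9]=[N:2][CH2:1][C@H:4]1CCCC2` for the methoxycarbonyloxy member, is a bicycle: a six-membered carbocycle fused to a five-membered ring that holds one nitrogen. In each product a double bond joins N2 and C9, the rings share C6-C4, and C6 is a quaternary carbon.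

The zero of both barriers is the separated molecules; the numbers compared are electronic energies in the gas phase; no structure is optimised anew for either level: the geometries are those of B3LYP-D3(BJ)/def2-SVP; gaps of 1.0 kcal/mol or less are left uncalled.

The barriers at B3LYP/def2-SVP are 13.9 kcal/mol for the trifluoromethyl member and 15.9 kcal/mol for the methoxycarbonyloxy member; the trifluoromethyl member's is the lower by 2.0 kcal/mol.

The trifluoromethyl member comes to a barrier of 5.6 kcal/mol at B3LYP-D3(BJ)/def2-SVP, the methoxycarbonyloxy member to one of 7.3 kcal/mol; between the two lies a gap of 1.7 kcal/mol, the trifluoromethyl member being the lower.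

Going from B3LYP/def2-SVP to B3LYP-D3(BJ)/def2-SVP, the barrier of the trifluoromethyl member moves by -8.3 kcal/mol, that of the methoxycarbonyloxy member by -8.6 kcal/mol; the methoxycarbonyloxy member's barrier less the trifluoromethyl member's makes a gap of +2.0 kcal/mol before the change and of +1.7 kcal/mol after, a move of 0.3 kcal/mol.

Among 128 counted pairs that 130 reactions of the class form, the sizes of the moves have these medians: 7.5 kcal/mol for a barrier, 0.5 kcal/mol for a gap; for eight of ten gaps the move is 1.2 kcal/mol or less; where the gap is called at B3LYP/def2-SVP, in 90 pairs, the order holds at B3LYP-D3(BJ)/def2-SVP in 79, turns in none and is too close to call in 11; this pair is one of those counted.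

When a further pair of the class is taken up, carry the gap over from B3LYP/def2-SVP to B3LYP-D3(BJ)/def2-SVP unchanged and allow 1.2 kcal/mol, which covers eight cases of ten; a barrier by itself moves by 7.5 kcal/mol in the median, at least twice as far as a gap (0.5 kcal/mol); these numbers are on the change of level alone, not on how true either level is.

This pair's own move of the gap, 0.3 kcal/mol, lies within the 1.2 kcal/mol that covers eight cases of ten; the order of the two holds, with the trifluoromethyl member the lower at B3LYP/def2-SVP as at B3LYP-D3(BJ)/def2-SVP.

How often such an estimate holds was counted on some computed cases of the class; for further cases it may hold less often.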